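Look at the reactant with me, `[NH2:9][C:5]1(/[C:6](O)=C\O)C[CH2:8]1`, and put yourself in the place of somebody who has only the drawing. On seeing it, the forecaster thought of a migration: the enediol carbon C6 would leave C5 and settle on the ring neighbour C8 while the three-membered ring opens. What is left at C5? As drawn in `[NH2+:9]=[C-:5]C[CH2:8]/[C:6](O)=C\O`, a carbon bonded to nitrogen N9 and to one carbon of the chain.

You can read the bookkeeping off the labelled reaction, `O/C=[C:6](/O)[C:5]1([NH2:9])C[CH2:8]1>>O/C=[C:6](/O)[CH2:8]C[C-:5]=[NH2+:9]`. C8-C6 forms. C5-C8 breaks, and C5-C6 breaks too.

How did the reasoning go from there? The forecaster argued that the amino group should support the emerging divalent carbon through its lone pair. It reasoned that the pi system of the migrating unit could bridge C5 and C8 and would ease the shift. Even so, the forecaster judged that making such a carbon from a closed-shell ring should cost a great deal of energy, so it expected a very large barrier. The forecaster concluded that so costly a step should have a late transition state. Both bonds at C5 were expected to be stretched there. The forecaster thought C5-C6 would be the longer of the two, since the migrating carbon should already be binding to C8. It pictured C5-C8 as still partly bonded while the bridging migration would be finishing.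

Now to the optimised saddle point, which has a single imaginary frequency of 479i cm-1. Which motion is that? In this mode C8-C6 makes up 88% of the stretching of the three forming and breaking bonds in the imaginary mode. Take the ring bond next: the reactant minimum has a C5-C8 distance of 1.51 Å at the reactant end of the path, and the saddle point has a C5-C8 distance of 1.95 Å at the transition state. The forecast of 1.95 Å for C5-C8 is exactly the calculated value and counts as a hit. Then comes the bond to the migrating carbon, where the calculation finds a C5-C6 distance of 1.52 Å at the reactant end of the path and a C5-C6 distance of 1.54 Å at the transition state. On this length, the forecast of 2.15 Å for C5-C6 is 0.61 Å longer than the calculated value. The new contact appears as a C8-C6 distance of 1.84 Å.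

How far has each bond come? A word on the measure: the bond orders are of Wiberg's kind, in the IAO basis and the charges are IAO charges, at B3LYP-D3(BJ)/def2-SVP. By that measure C5-C8 has covered 66% of the way to its product bond order at the transition state, and C8-C6 has covered 54% of the way to its product bond order. For the third bond, C5-C6 has covered 9% of the way to its product bond order. The nitrogen takes part as well, with a bond order of 1.26 for C5-N9. As for the sequence, along the path C5-C8 changes before C5-C6, and along the path C8-C6 changes before C5-C6. You may ask for one figure over all three bonds: on average the three forming and breaking bonds stand at 43% of their change in bond order at the transition state. Where does that place the saddle point? The blind forecast that the transition state would be late does not hold: the transition state is central.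

What remains is the height of the climb. The convention comes before any energy: unless something else is named, an energy here is an electronic energy at M06-2X/def2-TZVP on geometries from B3LYP-D3(BJ)/def2-SVP in the gas phase, and a barrier is counted from the minimum at the reactant end of the path. The product minimum lies at a 22.0 kcal/mol reaction energy in electronic energy between the minima at the two ends of the path at M06-2X/def2-TZVP//B3LYP-D3(BJ)/def2-SVP in the gas phase. Two further functionals were tried on the same structures. One of them yields a 60.4 kcal/mol barrier in electronic energy above the minimum at the reactant end of the path at B3LYP-D3(BJ)/def2-SVP in the gas phase. The other yields a 62.6 kcal/mol barrier in electronic energy above the minimum at the reactant end of the path at ωB97M-V/def2-TZVP//B3LYP-D3(BJ)/def2-SVP in the gas phase. The computed climb itself is a 62.8 kcal/mol barrier in electronic energy above the minimum at the reactant end of the path at M06-2X/def2-TZVP//B3LYP-D3(BJ)/def2-SVP in the gas phase. With respect to that height, the blind forecast of 50.0 kcal/mol for the barrier in electronic energy above the minimum at the reactant end of the path at M06-2X/def2-TZVP//B3LYP-D3(BJ)/def2-SVP in the gas phase lies 12.8 kcal/mol under the calculated value.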